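`CC(=O)[C:3]#[N+:7][O-:1].CC[CH:6]=[S:9]`

We start with the ring of five atoms in which the bonds change: O1, N7, C3, S9 and C6. On the board the step reads `CC(=O)[C:3]#[N+:7][O-:1].CC[CH:6]=[S:9]>>CC[C@H:6]1[O:1][N:7]=[C:3](C(C)=O)[S:9]1`. As drawn, from left to right, this step is a 1,3-dipolar cycloaddition of a nitrile oxide to a thiocarbonyl group. Partner A is `CC(=O)[C:3]#[N+:7][O-:1]`, which bears O1, C3 and N7, and partner B is `CC[CH:6]=[S:9]`, which bears C6 and S9.

Let us read the drawing slowly. In partner A, C3 carries an acetyl group and is triply bonded to N7. N7 bears a formal positive charge and is bonded to O1, which bears a formal negative charge. In partner B, C6 carries an ethyl group and a hydrogen, and is doubly bonded to S9. Two bonds form: C3-S9 and O1-C6. S9-C6 drops to a single bond, and C3-N7 goes from triple to double as drawn. The product is a five-membered ring, with the acetyl group on C3 and the ethyl group on C6.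

That leaves us several open questions. How far has each new bond come at the saddle point? Does either partner hand charge to the other? Which partner pays for the bending? How high is the barrier, and where does the step end?

Take the geometry now. The saddle point shows C3-S9 at 2.46 Å and O1-C6 at 2.36 Å at the transition state. In the finished ring the calculation has C3-S9 at 1.78 Å at the product end of the path and O1-C6 at 1.44 Å.

Lengths are one measure of progress, and bond orders are another. The charges are IAO charges and the bond orders are of Wiberg's kind, in the IAO basis, at B3LYP-D3(BJ)/def2-SVP. The bond order of C3-S9 at the transition state, 0.27, is larger than that of O1-C6, 0.21. As a share of the whole change, C3-S9 stands at 26% of its change in bond order at the transition state, and O1-C6 stands at 21% of its change in bond order. On average the two forming bonds stand at 23% of their change in bond order, and the calculation assigns a synchronicity of 0.91 at the transition state. What about the bonds already present in the partners? The optimised saddle point has C3-N7 with a bond order of 2.11 at the transition state, S9-C6 with a bond order of 1.65 and N7-O1 with a bond order of 1.45. This is an early transition state, and the path has a single stage.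

Next we turn to the charge question. The calculation places a net charge of 0.01 e on partner A at the transition state and a net charge of -0.01 e on partner B at the transition state.

Now for the energies. What follows is free energy (harmonic, 1 atm) at ωB97M-V/def2-TZVP on geometries from B3LYP-D3(BJ)/def2-SVP in the gas phase wherever nothing else is named, with each barrier counted from the complex of the two partners. What does it cost to bend each partner into shape? The electronic distortion energy of partner A at B3LYP-D3(BJ)/def2-SVP in the gas phase, 11.8 kcal/mol, is larger than that of partner B, 2.6 kcal/mol. Once bent, the two partners meet with an electronic interaction energy of -16.1 kcal/mol between the two distorted partners at the transition state at B3LYP-D3(BJ)/def2-SVP in the gas phase.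

How high is the climb? The calculation gives a barrier of 10.4 kcal/mol in free energy (harmonic, 1 atm) above the complex of the two partners at ωB97M-V/def2-TZVP//B3LYP-D3(BJ)/def2-SVP in the gas phase. And where does the step end? The path closes with a reaction energy of -35.9 kcal/mol in free energy (harmonic, 1 atm) between the minima at the two ends of the path at ωB97M-V/def2-TZVP//B3LYP-D3(BJ)/def2-SVP in the gas phase.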